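`C[C:2](C)=[S+:6][O-:5].CC(C)(C)C[C:9]#[CH:7]`

Two methyl groups sit on C2 of the sulfine `C[C:2](C)=[S+:6][O-:5]`, and a single hydrogen sits on C7 of the terminal alkyne `CC(C)(C)C[C:9]#[CH:7]`, whose other alkyne carbon, C9, bears a methylene group that carries a tert-butyl group. The reaction as drawn is `C[C:2](C)=[S+:6][O-:5].CC(C)(C)C[C:9]#[CH:7]>>CC(C)(C)C[C:9]1=[CH:7][O:5][S:6][C:2]1(C)C`. The step drawn here, read from left to right, is a 1,3-dipolar cycloaddition of a sulfine (a thiocarbonyl oxide) to an alkyne.

In the sulfine, C2 is doubly bonded to S6, S6 bears a formal positive charge, and O5, bonded to S6, bears a formal negative charge. The three atoms C2, S6 and O5 form the reacting chain of this molecule, with C2 and O5 as its two ends. The tert-butyl group of the alkyne stands on the methylene carbon, one atom removed from C9, and the triple bond joins C9 to C7. Two bonds form. C2-C9 joins the carbon end of the sulfine to the alkyne carbon that bears the methylene group, and O5-C7 joins the oxygen end to the alkyne carbon that bears hydrogen. C2-S6 drops to a single bond. C9-C7 drops to a double bond. At the saddle point the reacting atoms form a ring of five atoms. The product `CC(C)(C)C[C:9]1=[CH:7][O:5][S:6][C:2]1(C)C` holds a new five-membered ring in which sulfur and oxygen are neighbours and no atom bears a formal charge: C2 now bears its two methyl groups, S6 and C9, while C7 bears its hydrogen, O5 and the double bond to C9.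

Electronic energies in the gas phase, barriers from the separated molecules; both levels on geometries from B3LYP-D3(BJ)/def2-SVP. -9.4 kcal/mol: by so much this step's barrier moves from B3LYP/def2-SVP, 25.3 kcal/mol, to B3LYP-D3(BJ)/def2-SVP, 15.9 kcal/mol. The 511 steps of its class computed alike show -8.9 kcal/mol in the median for that change, eight of ten between -10.6 kcal/mol and -6.8 kcal/mol: this step lies inside that span. In eight of ten or more of these steps the class's median, added to the barrier at B3LYP/def2-SVP, gave the barrier at B3LYP-D3(BJ)/def2-SVP to within 2.1 kcal/mol: on a next step of the class computed alike allow for that much. Tried on this step: 16.4 kcal/mol expected, 15.9 kcal/mol found at B3LYP-D3(BJ)/def2-SVP: off by 0.5 kcal/mol, inside the allowance. Oxidised sulfur needs a larger basis than def2-SVP. With the geometries unchanged, a better level, ωB97M-V/def2-TZVP, gives this step a barrier of 25.8 kcal/mol.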